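`CS[c:7]1o[cH:1][cH:2][cH:3]1.CC(=O)OC[CH:4]=[O:5]>>CS[C@:7]12O[C@H:1]([CH:2]=[CH:3]1)[O:5][C@@H:4]2COC(C)=O`

`CS[c:7]1o[cH:1][cH:2][cH:3]1.FC(F)[CH:4]=[O:5]>>CS[C@:7]12O[C@H:1]([CH:2]=[CH:3]1)[O:5][C@@H:4]2C(F)F`

The pair shown is made of two reactions of a single class: each time, from left to right as drawn, a hetero-Diels-Alder reaction of a diene with a heterodienophile.

The acetoxymethyl member and the difluoromethyl member start from the same furan, which carries a methylthio group on C7. In both, the other molecule on the left-hand side is an aldehyde, with C4 as its carbonyl carbon and O5 as its oxygen. The right-hand side of each is a single molecule. Two bonds form: C7-C4 is new, and C1-O5 is new. C4-O5 drops to a single bond. Within the furan, C7-C3 drops to a single bond, C2-C1 drops to a single bond, and C3-C2 rises to a double bond. C7, C3, C2, C1, O5 and C4 make up a six-membered ring on the right-hand side, and the furan oxygen stands as a bridge between C7 and C1. The one group that changes is the group on C4. In the acetoxymethyl member it is joined to C4 through its methylene carbon, with the acetate beyond that carbon. In the difluoromethyl member it is joined to C4 through the carbon that bears both fluorines. On each side the group sits directly on C4, an atom whose bonds change: on the left-hand side C4 is the aldehyde carbon, on the right-hand side a ring carbon bonded to C7 and O5.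

For both members the reaction energy is taken between the separate, relaxed molecules of the two sides, right-hand side less left-hand side; lower means more negative or less positive, and a lower member is named only where the two differ by more than 1.0 kcal/mol; the reaction energies compared are electronic ones, for the gas phase; reactants and products keep the structures optimised at B3LYP-D3(BJ)/def2-SVP, at whichever level their energy is computed.

The acetoxymethyl member's reaction energy at B3LYP-D3(BJ)/def2-SVP amounts to 1.4 kcal/mol, the difluoromethyl member's to -0.2 kcal/mol, so that the difluoromethyl member lies 1.6 kcal/mol lower.

The acetoxymethyl member has a reaction energy of -1.4 kcal/mol at ωB97M-V/def2-TZVP, the difluoromethyl member one of -3.8 kcal/mol; the two differ by 2.4 kcal/mol, with the difluoromethyl member the lower.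

Subtracting the acetoxymethyl member's reaction energy from the difluoromethyl member's gives the energy of a formal exchange: the difluoromethyl member's reaction forwards, the acetoxymethyl member's backwards.

From B3LYP-D3(BJ)/def2-SVP to ωB97M-V/def2-TZVP, -2.8 kcal/mol is the shift of the acetoxymethyl member's reaction energy and -3.6 kcal/mol that of the difluoromethyl member's: the difference goes from -1.6 kcal/mol to -2.4 kcal/mol, a change of 0.8 kcal/mol.

Within the class (1,499 counted pairs from 1,358 reactions), 0.5 kcal/mol is the median size of a difference's change, 1.3 kcal/mol that of a reaction energy's shift; in eight pairs out of ten the change is 1.3 kcal/mol or less; a lower member is named at B3LYP-D3(BJ)/def2-SVP in 1,075 pairs; at ωB97M-V/def2-TZVP that member stays lower in 960, gives way in 2, and the call is too close in 113; this pair is one of the pairs counted for the class.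

In the case of one more pair from this class, take the difference at ωB97M-V/def2-TZVP to be its value at B3LYP-D3(BJ)/def2-SVP: within 1.3 kcal/mol of that value eight times out of ten; the lower member stays the lower in 960 of 1,075 pairs that can be ranked; single reaction energies are shifted at least twice as much, 1.3 kcal/mol against 0.5 kcal/mol in the median; the 1.3 kcal/mol reflects how the differences scatter, not how accurate either level is.

Carried over unchanged, this pair's difference would be off by 0.8 kcal/mol, within the 1.3 kcal/mol allowed; the ranking is the same both times: the difluoromethyl member lies lower at B3LYP-D3(BJ)/def2-SVP and at ωB97M-V/def2-TZVP.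

How often such an estimate holds was counted on some computed cases of the class; for further cases it may hold less often.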